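The forecaster could see the drawn structures, the level and the medium, and it could see none of the calculation's numbers. The reaction as drawn is `C[N:6](C)Cc1ccco1.C[CH2:5][Br:8]>>C[N+:6](C)(Cc1ccco1)[CH2:5]C.[Br-:8]`. The step drawn here, read from left to right, is a Menshutkin reaction (an amine with an alkyl halide). Partner A is `C[N:6](C)Cc1ccco1`, which bears N6, and partner B is `C[CH2:5][Br:8]`, which bears C5 and Br8. N6 carries two methyl groups and a methylene that links it to a furan ring, a five-membered ring with one oxygen. C5 is a methylene between a methyl group and Br8. On the right N6 has four carbon neighbours and a formal positive charge, and bromide stands free. The bond N6-C5 forms and the bond C5-Br8 breaks.

What can be reasoned from that alone? The forecaster reasoned that the furan ring behind its methylene would make N6 a slightly weaker nucleophile. It expected easy backside approach at C5 and a barrier nudged upward a little by the furan side. The forecaster argued that the saddle point of a charge-separating substitution in a polar medium should be fairly symmetric. It pictured C5-Br8 strongly stretched and N6-C5 still stretched as well. It concluded that both bonds would have come equally far and that the transition state would be central.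

What has to be known next is the height of the step, and height needs a convention. Unless something else is named, an energy here is an electronic energy at ωB97M-V/def2-TZVP on geometries from B3LYP-D3(BJ)/ma-def2-SVP (with p functions on hydrogen) in a conductor-like polarizable continuum model of acetonitrile, and a barrier is counted from the separated molecules; the geometries were optimised in that medium too. For the barrier, the calculation offers a barrier of 6.3 kcal/mol in electronic energy above the separated molecules at B3LYP-D3(BJ)/ma-def2-SVP (with p functions on hydrogen) in a conductor-like polarizable continuum model of acetonitrile. The value that the convention names is a barrier of 12.5 kcal/mol in electronic energy above the separated molecules at ωB97M-V/def2-TZVP//B3LYP-D3(BJ)/ma-def2-SVP (with p functions on hydrogen) in a conductor-like polarizable continuum model of acetonitrile. The blind forecast of 22.0 kcal/mol for the barrier in electronic energy above the separated molecules at ωB97M-V/def2-TZVP//B3LYP-D3(BJ)/ma-def2-SVP (with p functions on hydrogen) in a conductor-like polarizable continuum model of acetonitrile came out 9.5 kcal/mol too high.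

And where does the step end? The two sides are separated by a reaction energy of -23.3 kcal/mol in electronic energy between the separate, relaxed molecules of the two sides at ωB97M-V/def2-TZVP//B3LYP-D3(BJ)/ma-def2-SVP (with p functions on hydrogen) in a conductor-like polarizable continuum model of acetonitrile. What does the climb consist of? The 0.4 kcal/mol of electronic energy to distort partner A, the 16.6 kcal/mol of electronic energy to distort partner B and the electronic interaction energy of -10.7 kcal/mol between them add up to the barrier of 6.3 kcal/mol in electronic energy above the separated molecules at B3LYP-D3(BJ)/ma-def2-SVP (with p functions on hydrogen) in a conductor-like polarizable continuum model of acetonitrile. Which way do the electrons go? The frontier orbitals offer a hint: the gap from the HOMO of partner A to the LUMO of partner B at B3LYP-D3(BJ)/ma-def2-SVP (with p functions on hydrogen), 5.4 eV, is smaller than the gap from the HOMO of partner B to the LUMO of partner A at B3LYP-D3(BJ)/ma-def2-SVP (with p functions on hydrogen), 7.5 eV.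

Is the saddle point a true one, and is there anything between the two ends of the path? The optimised structure has a single imaginary frequency of 391i cm-1. Along the path the bonds change in one stage.

Now the geometry, beginning with the bond that breaks. The path holds C5-Br8 measuring 2.00 Å at the reactant end of the path, and then C5-Br8 measuring 2.46 Å at the transition state. The forecast of 2.45 Å for C5-Br8 came out 0.01 Å too short, which counts as a hit. For the new bond, the saddle point has N6-C5 measuring 2.33 Å. The forecast of 2.15 Å for N6-C5 came out 0.18 Å too short. For scale, the path closes with N6-C5 measuring 1.52 Å at the product end of the path.

Lengths are one measure and bond orders another. The bond orders are of Wiberg's kind, in the IAO basis and the charges are IAO charges, at B3LYP-D3(BJ)/ma-def2-SVP (with p functions on hydrogen). The saddle point has C5-Br8 with a bond order of 0.51 at the transition state, beside N6-C5 with a bond order of 0.27. How far has each bond come? N6-C5 has covered 29% of the way to its product bond order, and C5-Br8 has covered 46% of the way to its product bond order. Where does that leave the saddle point as a whole? On average the two forming and breaking bonds stand at 38% of their change in bond order. The blind forecast that the transition state would be central does not hold: this is an early transition state.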